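Two reactions are compared here, and they share one partner, the furan `Br[c:3]1[cH:2][cH:8]o[cH:1]1`. Its bromine stands on C3, and C1 and C8 are the two carbons bonded to the ring oxygen. The other partner is the alkene `[CH2:9]=[CH:7][N+](=O)[O-]` in the nitro member and `[CH2:9]=[CH:7]C(=O)C(F)(F)F` in the trifluoroacetyl member. Each alkene has a methylene end, C9, and a carbon, C7, that bears the group. That group is the one change, and it sits directly on an atom that gains a bond. C8-C7 forms and C1-C9 forms, so a new ring closes across the furan. In the same step C2-C3 rises to a double bond, while C8-C2, C3-C1 and C7-C9 each drop to a single bond. The products are `O=[N+]([O-])[C@H]1C[C@H]2O[C@@H]1C=C2Br` and `O=C([C@H]1C[C@H]2O[C@@H]1C=C2Br)C(F)(F)F`.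

From these structures one would expect the nitro group to polarize the double bond sharply. The forecaster reasoned that a nitro group would spread the charge building on C7 over two oxygens, and that a ketone carbonyl would do this less well. The forecaster concluded that the nitro member would have the lower barrier. The forecaster judged both alkenes highly activated, and it expected the two barriers to lie close together.

What follows is electronic energy at ωB97M-V/def2-TZVP on geometries from B3LYP-D3(BJ)/def2-SVP in the gas phase wherever nothing else is named, with each barrier counted from the separated molecules. The members are compared by their exo transition states, and the endo ones are left out. The blind forecast that the nitro member would have the lower barrier does not hold: the barrier in electronic energy above the separated molecules at ωB97M-V/def2-TZVP//B3LYP-D3(BJ)/def2-SVP in the gas phase for the trifluoroacetyl member, 13.3 kcal/mol, is lower than that for the nitro member, 15.9 kcal/mol. As for the margin, the blind forecast of 1.5 kcal/mol for the gap by which the nitro member would lie below the other, both barriers taken in electronic energy above the separated molecules at ωB97M-V/def2-TZVP//B3LYP-D3(BJ)/def2-SVP in the gas phase, came out 4.1 kcal/mol too large. Set side by side, the barrier in electronic energy above the separated molecules at ωB97M-V/def2-TZVP//B3LYP-D3(BJ)/def2-SVP in the gas phase of the nitro member lies 2.6 kcal/mol above that of the trifluoroacetyl member.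

Now to the transition state of each member. The bond to ask about next is C8-C7, which closes on the carbon that bears the group. C8-C7 at the transition state of the trifluoroacetyl member, 2.57 Å, is longer than that bond at the transition state of the nitro member, 2.36 Å. The other new bond is C1-C9, at the methylene end. C1-C9 at the transition state of the nitro member, 1.95 Å, is longer than that bond at the transition state of the trifluoroacetyl member, 1.89 Å. How far each bond has come is a question of bond order, and the bond orders are of Wiberg's kind, in the IAO basis, at B3LYP-D3(BJ)/def2-SVP. At the transition state of the nitro member, C1-C9 is further along than C8-C7, and C1-C9 is further along than C8-C7 at the transition state of the trifluoroacetyl member. Taking both bonds at once, the mean share of their change in bond order that the two forming bonds have made at the transition state of the trifluoroacetyl member, 41%, and that at the transition state of the nitro member, 43%, are about the same. On the evenness of the two changes, the synchronicity at the transition state of the trifluoroacetyl member, 0.55, is smaller than that at the transition state of the nitro member, 0.71. Along the path, the transition state is central in both members. The step ends at the products drawn above, and the reaction energy in electronic energy between the separate, relaxed molecules of the two sides at ωB97M-V/def2-TZVP//B3LYP-D3(BJ)/def2-SVP in the gas phase for the nitro member, -18.7 kcal/mol, is lower than that for the trifluoroacetyl member, -16.5 kcal/mol.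

Does the C8-C7 distance at the transition state go along with the barrier here?

In this pair the lower barrier in electronic energy above the separated molecules at ωB97M-V/def2-TZVP//B3LYP-D3(BJ)/def2-SVP in the gas phase goes with the longer C8-C7 distance at the transition state.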